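The same two starting molecules, `C[C:5](C)=[S+:1][O-:6]` and `C[C:2]#[C:7]c1cccc(C#N)c1`, can join in two ways, and the ways differ in which atom meets which. In the sulfur compound, C5 carries two methyl groups and is double-bonded to S1. S1 bears a formal positive charge and is joined to O6, which bears a formal negative charge. That gives a chain of three atoms with C5 and O6 at its ends. In the other molecule, C2 and C7 are joined by a triple bond. C2 carries a methyl group, and C7 carries a benzene ring with a cyano group in the meta position. Each end of the chain can reach one carbon of the triple bond, and each pairing closes a ring of five atoms from C5, S1, O6, C2 and C7.

On path 1, C5-C2 forms and O6-C7 forms, as in `C[C:5](C)=[S+:1][O-:6].C[C:2]#[C:7]c1cccc(C#N)c1>>C[C:5]1(C)[S:1][O:6][C:7](c2cccc(C#N)c2)=[C:2]1C`. On path 2, C5-C7 forms and O6-C2 forms, as in `C[C:5](C)=[S+:1][O-:6].C[C:2]#[C:7]c1cccc(C#N)c1>>C[C:5]1(C)[S:1][O:6][C:2](C)=[C:7]1c1cccc(C#N)c1`. On both paths C5-S1 drops to a single bond, and C2-C7, drawn triple in the starting molecule, is drawn double in the ring. The ring of path 1, `C[C:2]1=[C:7](c2cccc(C#N)c2)[O:6][S:1][C:5]1(C)C`, has O6 bonded to the carbon that bears the benzene ring and C5 bonded to the carbon that bears the methyl group. The ring of path 2, `C[C:2]1=[C:7](c2cccc(C#N)c2)[C:5](C)(C)[S:1][O:6]1`, has the reverse arrangement: O6 on the methyl-bearing carbon, and C5 on the carbon with the benzene ring.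

Three questions stand open. How far have the new bonds come when each path reaches its transition state? How high is the barrier on each path? And in what do the two transition states differ?

On both paths the reacting atoms form a ring of five atoms at the transition state. The contacts belong to different atom pairs: the carbon-carbon contact is C5-C2 on path 1 and C5-C7 on path 2, and the carbon-oxygen contact is O6-C7 on path 1 and O6-C2 on path 2. As for the measure of progress, the bond orders are of Wiberg's kind, in the IAO basis, at B3LYP-D3(BJ)/def2-SVP. Path 1 has C5-C2 at 2.16 Å and O6-C7 at 2.27 Å at the transition state of path 1; there, on average the two forming bonds stand at 31% of their change in bond order. Path 2 has C5-C7 at 2.40 Å and O6-C2 at 1.97 Å at the transition state of path 2; there, on average the two forming bonds stand at 32% of their change in bond order.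

With these structures in hand, the heights can be taken up. What follows is electronic energy at ωB97M-V/def2-TZVP on geometries from B3LYP-D3(BJ)/def2-SVP in the gas phase wherever nothing else is named, with each barrier counted from the separated molecules. Between the two paths, going from path 2 to path 1 raises the barrier in electronic energy above the separated molecules at ωB97M-V/def2-TZVP//B3LYP-D3(BJ)/def2-SVP in the gas phase by 3.4 kcal/mol, from 22.6 kcal/mol to 26.0 kcal/mol. Path 2 is favoured over path 1, of the paths computed.

The two rings are isomers, and their energies can be set side by side: the reaction energy in electronic energy between the separate, relaxed molecules of the two sides at ωB97M-V/def2-TZVP//B3LYP-D3(BJ)/def2-SVP in the gas phase on path 1, -45.1 kcal/mol, is higher than that on path 2, -47.0 kcal/mol.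

What sets the transition states apart? One question is the progress of the forming bonds: the mean share of their change in bond order that the two forming bonds have made at the transition state of path 2, 32%, and that at the transition state of path 1, 31%, are about the same. On their position along the path, the transition state is early in both paths. Another question concerns the balance between the two new bonds: the synchronicity at the transition state of path 1, 0.74, is smaller than that at the transition state of path 2, 0.87. For path 1 that balance can be named bond by bond: at the transition state of path 1, C5-C2 is further along than O6-C7.

A final comparison of the barriers closes the account: the barrier in electronic energy above the separated molecules at B3LYP-D3(BJ)/def2-SVP in the gas phase on path 1, 16.0 kcal/mol, is higher than that on path 2, 12.2 kcal/mol.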